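`COC(=O)O[C@H]1C[C@@H:6]2[CH:2]=[C:5](C(=O)OC)[C@H:8]1[O:3][C:7]2=O`

Start with what hangs on the reacting atoms. C5 carries the methyl ester and is doubly bonded to C2. C8 is bonded to C5, to the ring oxygen O3 and to the carbon that bears the methyl carbonate. C6 is joined to C2, to the ring methylene and to the lactone carbonyl carbon C7, and O3 closes the bridge back to C7. The step as drawn is `COC(=O)O[C@H]1C[C@@H:6]2[CH:2]=[C:5](C(=O)OC)[C@H:8]1[O:3][C:7]2=O>>COC(=O)O[C@H]1C[CH:6]=[CH:2][C:5](C(=O)OC)=[CH:8]1.O=[C:7]=[O:3]`.

The step drawn here, read from left to right, is a retro-Diels-Alder loss of carbon dioxide from the bicyclic adduct of a 2-pyrone and an alkene.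

C6-C7 and C8-O3 break, and the bridge leaves as carbon dioxide. C6-C2 rises to a double bond, C5-C8 rises to a double bond, C2-C5 drops to a single bond, and O3-C7 gains double-bond character.

The forecaster reasoned that the carbon bearing the carbonate and the methylene would stay saturated; it reasoned that the ring would get no extra push from that side. It expected help from the opening of the bridged frame and from the ester on C5 joining a conjugated diene. The forecaster judged that these would ease the barrier slightly. Carbon dioxide was thought to be a very stable fragment. The forecaster expected the freed frame and that fragment to outweigh trading two single bonds for a net gain of two π bonds, and it expected the electronic energy to end below the reactant.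

One word on the bookkeeping: barriers are counted from the reactant at its lowest located minimum; unless something else is named they are given in electronic energy, in the gas phase, at ωB97M-V/def2-TZVP//B3LYP-D3(BJ)/def2-SVP. For this step the calculation arrives at a barrier of 39.4 kcal/mol in electronic energy above the reactant at its lowest located minimum at ωB97M-V/def2-TZVP//B3LYP-D3(BJ)/def2-SVP in the gas phase. The blind forecast of 29.0 kcal/mol for the barrier in electronic energy above the reactant at its lowest located minimum at ωB97M-V/def2-TZVP//B3LYP-D3(BJ)/def2-SVP in the gas phase lies 10.4 kcal/mol under the calculated value.

The same saddle point can be quoted in other kinds of energy. Zero-point energy is the vibrational energy that every molecule keeps even in its lowest state. Counting that term gives a barrier of 36.6 kcal/mol in electronic energy with zero-point energy above the reactant at its lowest located minimum at ωB97M-V/def2-TZVP//B3LYP-D3(BJ)/def2-SVP in the gas phase. Enthalpy is next, with a barrier of 37.0 kcal/mol in enthalpy above the reactant at its lowest located minimum at ωB97M-V/def2-TZVP//B3LYP-D3(BJ)/def2-SVP in the gas phase. Free energy comes in as a barrier of 36.1 kcal/mol in free energy (harmonic, 1 atm) above the reactant at its lowest located minimum at ωB97M-V/def2-TZVP//B3LYP-D3(BJ)/def2-SVP in the gas phase. Switching the standard state brings a barrier of 36.1 kcal/mol in free energy (harmonic, 1 M) above the reactant at its lowest located minimum at ωB97M-V/def2-TZVP//B3LYP-D3(BJ)/def2-SVP in the gas phase. The low modes after Grimme give a barrier of 36.2 kcal/mol in free energy (low modes after Grimme, 1 atm) above the reactant at its lowest located minimum at ωB97M-V/def2-TZVP//B3LYP-D3(BJ)/def2-SVP in the gas phase. The same treatment at the other standard state gives a barrier of 36.2 kcal/mol in free energy (low modes after Grimme, 1 M) above the reactant at its lowest located minimum at ωB97M-V/def2-TZVP//B3LYP-D3(BJ)/def2-SVP in the gas phase.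

Then there is the question of where the count starts. The path begins at a minimum of its own. Counted from there, the calculation has a barrier of 39.4 kcal/mol in electronic energy above the minimum at the reactant end of the path at ωB97M-V/def2-TZVP//B3LYP-D3(BJ)/def2-SVP in the gas phase.

Now to where the step leads. The step closes with a reaction energy in electronic energy between the minima at the two ends of the path at ωB97M-V/def2-TZVP//B3LYP-D3(BJ)/def2-SVP in the gas phase that comes to -7.8 kcal/mol. The same two minima carry a reaction energy in electronic energy between the minima at the two ends of the path at B3LYP-D3(BJ)/def2-SVP in the gas phase that comes to -11.2 kcal/mol. The freed molecules carry a reaction energy in electronic energy between the separate, relaxed molecules of the two sides at ωB97M-V/def2-TZVP//B3LYP-D3(BJ)/def2-SVP in the gas phase that comes to -2.5 kcal/mol. The blind forecast of -7.0 kcal/mol for the reaction energy in electronic energy between the separate, relaxed molecules of the two sides at ωB97M-V/def2-TZVP//B3LYP-D3(BJ)/def2-SVP in the gas phase lies 4.5 kcal/mol under the calculated value.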